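To the forecaster, the structures first suggested an addition of a carbon-hydrogen bond across a cyano group inside one molecule. The reactant `CCCCC#N` is an open chain that ends in the cyano group, and the product `[H]/N=C1/C[C@@H]1CC` is a small carbon ring that carries an ethyl group and an exocyclic imine. The labelled reaction is `CC[CH2:2]C[C:4]#[N:3]>>CC[C@H:2]1C/[C:4]1=[N:3]/[H]`. Three bonds change as drawn. C2-H2 breaks. N3-H2 forms. C2-C4 forms, and this closes the ring of C2, the methylene carbon and C4. The reacting atoms C2, C4, N3 and H2 make up a ring of four atoms at the transition state.

The forecaster reasoned that the carbon-hydrogen bond at a saturated secondary carbon would be hard to break. It reasoned that the cyano group would be a poor acceptor for a neutral hydrogen shift. The hydrogen was expected to travel through a badly bent geometry, in which the orbitals involved should align poorly. The forecaster argued that the cost of building the small ring of the product would already be paid on the way to the saddle point. The ethyl group on C2 was expected to change the picture only mildly. From these arguments the forecaster concluded that the barrier should be very high. The forecaster judged that the product would be much less stable than the reactant. From that it inferred that the transition state should look like the product, that the ring-closing distance would already approach a single bond, and that the bond to hydrogen would be substantially stretched.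

The geometry comes before the energy. In the reactant the calculation gives a C2-H2 distance of 1.10 Å at the reactant end of the path. At the saddle point it gives C2-C4 at 1.81 Å and N3-H2 at 1.35 Å and C2-H2 at 1.72 Å at the transition state. The values toward which the two new bonds are heading are a C2-C4 distance of 1.47 Å at the product end of the path and an N3-H2 distance of 1.03 Å. The nature of the motion across the saddle point is the next question. The calculation gives a single imaginary frequency of 2130i cm-1. Within that mode, C2-H2 makes up 58% of the stretching of the three forming and breaking bonds in the imaginary mode, and N3-H2 makes up 42% of the stretching of the three forming and breaking bonds in the imaginary mode. For the ring closure, C2-C4 makes up 1% of the stretching of the three forming and breaking bonds in the imaginary mode.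

How far has each bond changed at this geometry? For what follows, charges are IAO charges and bond orders are Wiberg bond orders in the IAO basis, at B3LYP-D3(BJ)/def2-SVP. The calculation finds that C2-H2 has made 81% of its change in bond order at the transition state. For the ring-closing bond, C2-C4 has made 39% of its change in bond order, and for the bond to nitrogen, N3-H2 has made 31% of its change in bond order. As a summary of the three, on average the three forming and breaking bonds stand at 50% of their change in bond order. The calculation also gives a synchronicity of 0.70 at the transition state, and the path has a single stage. The bond between carbon and nitrogen of the cyano group appears as C4-N3 with a bond order of 2.12 at the transition state.

The charges tell where the electrons sit while the hydrogen is in transit. The migrating atom goes from H2 with a charge of 0.13 e at the reactant end of the path to H2 with a charge of 0.38 e at the transition state. The carbon that it leaves goes from C2 with a charge of -0.22 e at the reactant end of the path to C2 with a charge of -0.31 e at the transition state. The nitrogen that receives it goes from N3 with a charge of -0.24 e at the reactant end of the path to N3 with a charge of -0.41 e at the transition state.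

Now the energies can be asked for. By convention, the level is ωB97M-V/def2-TZVP//B3LYP-D3(BJ)/def2-SVP in the gas phase and the energies are given in electronic energy, unless something else is named; a barrier is counted from the minimum at the reactant end of the path. The calculation gives a barrier of 114.6 kcal/mol in electronic energy above the minimum at the reactant end of the path at ωB97M-V/def2-TZVP//B3LYP-D3(BJ)/def2-SVP in the gas phase. For the step as a whole it gives a reaction energy of 36.9 kcal/mol in electronic energy between the minima at the two ends of the path at ωB97M-V/def2-TZVP//B3LYP-D3(BJ)/def2-SVP in the gas phase.

The verdicts can be taken item by item. On the height of the barrier: the blind forecast of 92.0 kcal/mol for the barrier in electronic energy above the minimum at the reactant end of the path at ωB97M-V/def2-TZVP//B3LYP-D3(BJ)/def2-SVP in the gas phase came out 22.6 kcal/mol too low. On the ring-closing distance: the blind forecast of 1.90 Å for C2-C4 at the transition state came out 0.09 Å too long, which counts as a hit. On the breaking bond to hydrogen: the forecast of 1.50 Å for C2-H2 came out 0.22 Å too short. On the position of the saddle point along the path: the blind forecast that the transition state would be late does not hold: the transition state is central.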